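Here is my step: `CC[N:9](/[CH:7]=[N:2]/C1CC1)[C:1](C)=O>>CC/[N:9]=[CH:7]/[N:2](C1CC1)[C:1](C)=O`.

C1-N2 forms. C1-N9 breaks. C1 is the carbonyl carbon of the acetyl group. In the reactant it sits on N9, the nitrogen with the ethyl group. In the product it sits on N2, the nitrogen with the cyclopropyl group. N9-C7 rises to a double bond. C7-N2 drops to a single bond. C7 keeps its hydrogen on both sides. The atoms are the same on both sides, so one molecule turns into an isomer of itself.

As drawn, from left to right, this step is a 1,3-shift of an acyl group between the two nitrogens of an amidine.

Now I set out what is open. How high is the saddle point between these two structures? Is that one number or several? What becomes of it when I keep the geometries and change the method? What becomes of it when a continuum surrounds the molecule? And where does the step end, measured from where it began?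

I need a convention before I quote anything. I fix it now: unless something else is named, an energy here is an electronic energy at ωB97M-V/def2-TZVP on geometries from B3LYP-D3(BJ)/def2-SVP in the gas phase and a barrier is counted from the reactant at its lowest located minimum.

The calculation gives the saddle point a 43.3 kcal/mol barrier in electronic energy above the reactant at its lowest located minimum at ωB97M-V/def2-TZVP//B3LYP-D3(BJ)/def2-SVP in the gas phase.

That is one number for one saddle point. Now I hold the structures still and change only the way the energy is worked out. With the saddle point and the minima on both sides kept as optimised at B3LYP-D3(BJ)/def2-SVP, the barrier in electronic energy above the reactant at its lowest located minimum in the gas phase comes to 42.8 kcal/mol at B3LYP-D3(BJ)/def2-SVP, 43.1 kcal/mol at B3LYP-D3(BJ)/6-31G(d), 41.2 kcal/mol at PBE0-D3(BJ)/def2-TZVP, 42.9 kcal/mol at ωB97X-D/def2-TZVP and 43.3 kcal/mol at ωB97M-V/def2-TZVP.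

I take the shifts one at a time, each against the level of the geometries. First swap: from B3LYP-D3(BJ)/def2-SVP to B3LYP-D3(BJ)/6-31G(d)//B3LYP-D3(BJ)/def2-SVP the barrier, counted from the reactant at its lowest located minimum, moves by 0.3 kcal/mol: the two values count as about the same; both barriers are in electronic energy in the gas phase. Second swap: from B3LYP-D3(BJ)/def2-SVP to PBE0-D3(BJ)/def2-TZVP//B3LYP-D3(BJ)/def2-SVP the barrier, counted from the reactant at its lowest located minimum, falls by 1.6 kcal/mol; both barriers are in electronic energy in the gas phase. Third swap: from B3LYP-D3(BJ)/def2-SVP to ωB97X-D/def2-TZVP//B3LYP-D3(BJ)/def2-SVP the barrier, counted from the reactant at its lowest located minimum, moves by 0.1 kcal/mol: the two values count as about the same; both barriers are in electronic energy in the gas phase.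

Last come the surroundings of the molecule. I have two solvents, with two continuum models each. I begin with one solvent. At B3LYP-D3(BJ)/def2-SVP, in electronic energy, a conductor-like polarizable continuum model of acetonitrile in place of the gas phase lowers the barrier, counted from the reactant at its lowest located minimum, by 1.9 kcal/mol. I stay with that solvent and change the model. At B3LYP-D3(BJ)/def2-SVP, in electronic energy, the SMD (solvation model based on density) continuum model of acetonitrile in place of the gas phase lowers the barrier, counted from the reactant at its lowest located minimum, by 1.8 kcal/mol.

Now I go to the other solvent. At B3LYP-D3(BJ)/def2-SVP, in electronic energy, a conductor-like polarizable continuum model of toluene in place of the gas phase moves the barrier, counted from the reactant at its lowest located minimum, by 0.9 kcal/mol: the two values count as about the same. Again I change the model. At B3LYP-D3(BJ)/def2-SVP, in electronic energy, the SMD (solvation model based on density) continuum model of toluene in place of the gas phase lowers the barrier, counted from the reactant at its lowest located minimum, by 1.1 kcal/mol.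

That leaves where the step leads.

The step has a 7.0 kcal/mol reaction energy in electronic energy between the minima at the two ends of the path at B3LYP-D3(BJ)/def2-SVP in the gas phase.

It also has a 6.7 kcal/mol reaction energy in electronic energy between the minima at the two ends of the path at ωB97M-V/def2-TZVP//B3LYP-D3(BJ)/def2-SVP in the gas phase.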